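What sits at the reacting atoms of `COC(=O)c1ccc([C:9](=[O:2])/[CH:1]=[C:4](/C)[O:5][CH:8]=O)cc1>>COC(=O)c1ccc(/[C:9]([O:2][CH:8]=O)=[CH:1]/[C:4](C)=[O:5])cc1`? C9 is a ketone carbon and carries a benzene ring, whose para position holds a methyl ester group. C1 carries one hydrogen. C4 carries a methyl group and the oxygen O5. O5 bears a formyl group, whose carbon C8 holds one hydrogen and a doubly bonded oxygen.

The step drawn here, read from left to right, is a 1,5-shift of an acyl group between the two oxygens of an enol ester of a 1,3-dicarbonyl compound.

What kind of molecule is the reactant? In `COC(=O)c1ccc([C:9](=[O:2])/[CH:1]=[C:4](/C)[O:5][CH:8]=O)cc1` the carbon-carbon double bond is C1-C4, and C9 and O5 stand on the same side of it. O5 is the enol oxygen, tied to C4 on one side and to the formyl carbon C8 on the other. O2 is the ketone oxygen, doubly bonded to C9 and bearing nothing else. The reacting atoms thus make up a chain of five, O2, C9, C1, C4 and O5, with C8 attached at its O5 end.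

Which bonds change? One bond forms, one breaks, and four change their order. O2-C8 forms and O5-C8 breaks, so the formyl group passes from one end of the chain to the other. Along the chain, O2-C9 drops to a single bond, C9-C1 rises to a double bond, C1-C4 drops to a single bond, and C4-O5 rises to a double bond. C8 keeps its hydrogen and its doubly bonded oxygen, and C1 keeps its hydrogen. The benzene ring, its methyl ester group and the methyl group on C4 have the same bonds on both sides of the arrow.

What is new in the product? In `COC(=O)c1ccc(/[C:9](=[CH:1]/[C:4](C)=[O:5])[O:2][CH:8]=O)cc1` the enol oxygen is O2, with O2 and C4 on the same side of the new double bond, and the ketone now stands at C4, beside the methyl group.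

B3LYP-D3(BJ)/def2-SVP for energies, geometries and harmonic frequencies alike, an ideal gas at 298.15 K and 1 atm; in this class one molecule passes through the saddle point, and barriers count from the reactant at its lowest located minimum. The Gibbs free energy of activation is the electronic barrier plus the changes in zero-point energy and thermal enthalpy, plus the entropy term, which is minus the temperature times the change in entropy. In electronic energy 10.3 kcal/mol, in free energy 11.3 kcal/mol: this reaction's correction comes to +1.0 kcal/mol. One molecule keeps its translation and nearly all its rotation: the entropy term alone comes to +1.9 kcal/mol. In the 213 reactions counted for this class the median correction is +0.7 kcal/mol, four in five from -0.2 kcal/mol to +1.6 kcal/mol; here it lies inside that range. Among these reactions a correction of +0.7 kcal/mol brought the electronic barrier to the one in free energy, within a margin of 0.9 kcal/mol, in at least four cases in five. Here: 10.3 kcal/mol plus 0.7 kcal/mol makes 11.0 kcal/mol, against 11.3 kcal/mol computed: 0.3 kcal/mol apart, inside the margin.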